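`O=[S@@:7](c1ccccc1)[O:1][CH2:6][C:3]#[C:8]c1ccccc1`

How does the group on C8 bear on the barrier, and which other quantity changes with it from member to member?

I take the phenyl member as my drawing: `O=[S@@:7](c1ccccc1)[O:1][CH2:6][C:3]#[C:8]c1ccccc1>>O=[S@@:7](c1ccccc1)(=[O:1])[C:8](c1ccccc1)=[C:3]=[CH2:6]`. I read it atom by atom. S7 bears a phenyl ring, an oxygen drawn double, and O1. O1 sits on C6, C6 on C3, and C3 is triple-bonded to C8. Now I commit to the drawn change. C8-S7 forms. C6-O1 breaks. C3-C6 rises to a double bond. O1-S7 rises to a double bond. C8-C3 is triple in the reactant and double in the product. In all four members, the reacting atoms form a ring of five atoms at the transition state.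

Now the other three reactants. Here is `COC(=O)C[C:8]#[C:3][CH2:6][O:1][S@@:7](=O)c1ccccc1`, then `O=[S@@:7]([O:1][CH2:6][C:3]#[C:8]c1c(F)c(F)c(F)c(F)c1F)c1ccccc1`, then `CC(C)[C:8]#[C:3][CH2:6][O:1][S@:7](=O)c1ccccc1`. The chain from S7 through O1, C6 and C3 to C8 is the same in each. Every member keeps the phenyl ring on S7. The group on C8 is what differs, and it stands directly on the carbon that takes up sulfur.

I sort the members by the atom joined to C8. In the phenyl and pentafluorophenyl members, that atom is a carbon of a six-membered ring. The pentafluorophenyl ring bears five fluorine atoms. In the (methoxycarbonyl)methyl and isopropyl members, that atom stands outside any ring. The (methoxycarbonyl)methyl group puts a methylene between C8 and the ester group. The isopropyl group puts a carbon bearing two methyl groups on C8.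

So what does the climb cost? Energies are given in electronic energy at ωB97M-V/def2-TZVP//B3LYP-D3(BJ)/def2-SVP in the gas phase, unless something else is named, and a barrier is counted from the minimum at the reactant end of the path. I line up the four members now. They stand in rising order of the barrier in electronic energy above the minimum at the reactant end of the path at ωB97M-V/def2-TZVP//B3LYP-D3(BJ)/def2-SVP in the gas phase: the (methoxycarbonyl)methyl member, 25.3 kcal/mol, and the pentafluorophenyl member, 25.8 kcal/mol, and the phenyl member, 25.8 kcal/mol, about the same; the isopropyl member, 31.1 kcal/mol. I note a range of 5.8 kcal/mol between the lowest and the highest value of the barrier in electronic energy above the minimum at the reactant end of the path at ωB97M-V/def2-TZVP//B3LYP-D3(BJ)/def2-SVP in the gas phase in the series.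

Which quantity changes along with that? I take one at a time, and I start with the reaction energy. The calculation assigns a reaction energy for the phenyl member of -12.7 kcal/mol in electronic energy between the minima at the two ends of the path at ωB97M-V/def2-TZVP//B3LYP-D3(BJ)/def2-SVP in the gas phase. Beside it stands a reaction energy for the (methoxycarbonyl)methyl member of -15.6 kcal/mol in electronic energy between the minima at the two ends of the path at ωB97M-V/def2-TZVP//B3LYP-D3(BJ)/def2-SVP in the gas phase. Then comes a reaction energy for the pentafluorophenyl member of -13.0 kcal/mol in electronic energy between the minima at the two ends of the path at ωB97M-V/def2-TZVP//B3LYP-D3(BJ)/def2-SVP in the gas phase. I also have a reaction energy for the isopropyl member of -11.9 kcal/mol in electronic energy between the minima at the two ends of the path at ωB97M-V/def2-TZVP//B3LYP-D3(BJ)/def2-SVP in the gas phase.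

Now a length. The bond that breaks is C6-O1. How long is it at the transition state? In rising order of the length of C6-O1 at the transition state: the (methoxycarbonyl)methyl member, 1.62 Å, and the pentafluorophenyl member, 1.62 Å, and the phenyl member, 1.63 Å, about the same; the isopropyl member, 1.91 Å. The bond that forms is C8-S7. What distance does it have at that same point? The optimised structures have a C8-S7 distance of 1.94 Å at the transition state of the phenyl member and a C8-S7 distance of 1.97 Å at the transition state of the (methoxycarbonyl)methyl member. Next to these stand a C8-S7 distance of 1.93 Å at the transition state of the pentafluorophenyl member and a C8-S7 distance of 2.33 Å at the transition state of the isopropyl member.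

Distances are one measure. I want bond orders too. Bond orders are Wiberg bond orders in the IAO basis and charges are IAO charges, at B3LYP-D3(BJ)/def2-SVP. How evenly do the two bonds change? In rising order of the synchronicity at the transition state: the pentafluorophenyl member, 0.49, and the phenyl member, 0.50, and the (methoxycarbonyl)methyl member, 0.51, about the same; the isopropyl member, 0.88. And how far have they come? In the calculation, the two forming and breaking bonds have made 57% of their change in bond order on average at the transition state of the phenyl member. For the next group on C8, the two forming and breaking bonds have made 53% of their change in bond order on average at the transition state of the (methoxycarbonyl)methyl member. I turn to the fluorinated ring: the two forming and breaking bonds have made 59% of their change in bond order on average at the transition state of the pentafluorophenyl member. With the branched group, the two forming and breaking bonds have made 46% of their change in bond order on average at the transition state of the isopropyl member.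

Which of the two bonds has come further? At the transition state of the phenyl member, C8-S7 is further along than C6-O1. I check the next member: at the transition state of the (methoxycarbonyl)methyl member, C8-S7 is further along than C6-O1. One more: at the transition state of the pentafluorophenyl member, C6-O1 is less advanced than C8-S7.

Now the charges, one atom at a time. What does S7 carry? In rising order of the charge on S7 at the transition state: the isopropyl member, 1.49 e; the (methoxycarbonyl)methyl member, 1.65 e; the phenyl member, 1.68 e, and the pentafluorophenyl member, 1.69 e, about the same. What about O1? In rising order of the charge on O1 at the transition state: the isopropyl member, -0.71 e; the (methoxycarbonyl)methyl member, -0.64 e, and the pentafluorophenyl member, -0.64 e, and the phenyl member, -0.64 e, about the same. And C6? In rising order of the charge on C6 at the transition state: the isopropyl member, -0.10 e; the (methoxycarbonyl)methyl member, -0.07 e, and the pentafluorophenyl member, -0.07 e, and the phenyl member, -0.07 e, about the same. That leaves C8, the atom that bears the varied group. Here I read a charge of -0.20 e on C8 at the transition state of the phenyl member, then a charge of -0.18 e on C8 at the transition state of the (methoxycarbonyl)methyl member. Beside them stand a charge of -0.22 e on C8 at the transition state of the pentafluorophenyl member and a charge of -0.05 e on C8 at the transition state of the isopropyl member.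

One question remains: where on the path does the saddle point lie? The transition state is central in all four members.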